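Reading the drawn structures, the propyl member `CCC[C-:5]([C:1](C)=[CH2:2])[N+:8](C)=[CH2:4]` and the 3-cyanophenyl member `C[C:1](=[CH2:2])[C-:5](c1cccc(C#N)c1)[N+:8](C)=[CH2:4]`. In both, C5 carries the formal minus charge and is bonded to N8, which carries the formal plus charge, and to C1. N8 also has a methyl group and a double bond to the methylene end C4. C1 also has a methyl group and a double bond to the methylene end C2. The one change between the members is the group on C5: a propyl group in one, a 3-cyanophenyl group in the other.

The step as drawn for the propyl member: `CCC[C-:5]([C:1](C)=[CH2:2])[N+:8](C)=[CH2:4]>>CCC[C:5]1=[C:1](C)[CH2:2][CH2:4][N:8]1C`. C4-C2 is the new bond. The product is a five-membered ring with one nitrogen in it. C5-C1 rises to a double bond, while N8-C4 and C1-C2 each drop to a single bond. So the varied group is on neither end of the new bond. It sits on C5, an end of C5-C1, and C5 is next to both C1 and N8.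

Open questions for later me. What does swapping the group on C5 do to the barrier? How long is the forming bond at each saddle point? Where on the path does each saddle point sit, and where does each step end?

Convention for all the energies in these notes: unless something else is named, an energy here is an electronic energy at ωB97M-V/def2-TZVP on geometries from B3LYP-D3(BJ)/def2-SVP in the gas phase and a barrier is counted from the reactant at its lowest located minimum.

Barrier, then. In the calculation, going from the propyl member to the 3-cyanophenyl member raises the barrier in electronic energy above the reactant at its lowest located minimum at ωB97M-V/def2-TZVP//B3LYP-D3(BJ)/def2-SVP in the gas phase by 2.4 kcal/mol, from 8.2 kcal/mol to 10.6 kcal/mol.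

Now the saddle points, starting with the one bond that forms, C4-C2. In the optimised structures, C4-C2 at the transition state of the propyl member, 2.49 Å, and that bond at the transition state of the 3-cyanophenyl member, 2.47 Å, are about the same.

A note for reading path positions: the bond orders are of Wiberg's kind, in the IAO basis, at B3LYP-D3(BJ)/def2-SVP.

Where do the two saddle points sit on the path? Computed, the transition state is early in both members.

On to the far end of the step, the ring product of each member. The calculation has it that the reaction energy in electronic energy between the reactant and the product, each at its lowest located minimum at ωB97M-V/def2-TZVP//B3LYP-D3(BJ)/def2-SVP in the gas phase for the 3-cyanophenyl member, -50.2 kcal/mol, is higher than that for the propyl member, -51.8 kcal/mol.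

Last, the two barriers once more, from the calculation that supplied the geometries: the barrier in electronic energy above the reactant at its lowest located minimum at B3LYP-D3(BJ)/def2-SVP in the gas phase for the 3-cyanophenyl member, 11.6 kcal/mol, is higher than that for the propyl member, 8.8 kcal/mol.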